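What does the step `C[C:9](O[C:7](C)=[C:4](C)C)=[O:3]>>C[C:9]12O[C:7]1(C)[C:4](C)(C)[O:3]2` change at its atoms, and how high is its barrier? As drawn, the reactant is an enol acetate: C9 is the carbonyl carbon and bears a methyl group, the double-bonded O3 and the ester oxygen, and that ester oxygen links it to C7. C7 bears a methyl group and is double-bonded to C4, which bears two methyl groups. In this step a carbon-carbon bond forms, a carbon-oxygen bond forms, a carbon-carbon double bond becomes a single bond and a carbon-oxygen double bond becomes a single bond; the steps of its class, steps that start from one molecule, taken from a public data set and computed anew, all share this pattern of bonds between the same elements. For the class it counts which bonds change and which of them share an atom, nothing else in the molecule; no member has more than 9 non-hydrogen atoms. The two double bonds in question are C9-O3 and C7-C4, and the ester oxygen stands between C9 and C7. C9-C7 forms, joining the carbonyl carbon to the alkene carbon that bears the ester oxygen. C4-O3 forms, joining the carbonyl oxygen to the alkene carbon with the two methyl groups. C7-C4 drops to a single bond, and C9-O3 drops to a single bond. The product is an isomer of the reactant with two rings that share C9-C7: a three-membered ring of C9, C7 and the ester oxygen, and a four-membered ring of C9, C7, C4 and O3. C9 now bears two oxygens, and O3 is a ring oxygen between C9 and C4. B3LYP-D3(BJ)/def2-SVP, gas phase, for energies, geometries and harmonic frequencies alike; in this class one molecule passes through the saddle point, and both barriers count from the minimum at the reactant end of the path. No vibration is ever at rest; what all of them keep at absolute zero is the zero-point energy, and its change enters the barrier. This step's barrier goes from 77.5 kcal/mol in electronic energy to 75.1 kcal/mol with zero-point energy: by -2.4 kcal/mol. Among 107 steps of this class the correction runs from -2.5 kcal/mol to -1.0 kcal/mol in four cases of five, with -1.6 kcal/mol as its median; the step told here lies inside that range. An estimate for a further step of the class: its electronic barrier with 1.6 kcal/mol taken off, give or take 0.9 kcal/mol; at least four counted steps in five bear that out. The rule's answer for this step is 75.9 kcal/mol, the calculated barrier 75.1 kcal/mol; they part by 0.8 kcal/mol: inside the margin.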